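Bonds to make and break, by label, in the reaction as drawn: `[BH3-:6][NH3+:3].c1coc([CH:5]=[O:7])n1>>[BH2:6][NH2:3].c1coc([CH2:5][OH:7])n1`. As drawn, from left to right, this step is a transfer of two hydrogens from an amine borane to a carbonyl group. H3-O7 and H6-C5 form, H3-N3 and B6-H6 break, and C5-O7 drops to a single bond. On the left stands ammonia borane, one boron and one nitrogen joined directly, with a formal minus on B6 and a formal plus on N3. B6 carries three hydrogens, H6 among them, and the other two stay put as drawn. N3 also carries three hydrogens, H3 among them, and its other two stay put as well. Each end of the boron-nitrogen unit therefore hands over exactly one hydrogen. On the right stands an aldehyde on an oxazole, a five-membered ring of one oxygen, one nitrogen and three carbons. The aldehyde carbon C5 bears one hydrogen and a double bond to O7, and its remaining bond goes to the ring carbon between the ring oxygen and the ring nitrogen. The ring atoms carry no labels, and none of the ring's bonds changes in the drawn reaction. H3 crosses from nitrogen to oxygen and H6 crosses from boron to carbon, so both hydrogens end up on the former aldehyde group. New in the products: C5 now bears two hydrogens and O7 bears the former H3, which makes a primary alcohol on the oxazole, and B6 and N3 now bear two hydrogens each, in a neutral molecule with no formal charges. Geometries from B3LYP-D3(BJ)/def2-SVP; on them electronic energies in the gas phase, barriers from the complex of the two partners. The barriers here count from the complex to which the two molecules first bind: at B3LYP-D3(BJ)/def2-SVP it lies 13.2 kcal/mol below them, and from them the barrier would read -1.1 kcal/mol, a negative number. Keep basis-set superposition in mind: with a double-zeta basis, partners that sit close use each other's basis functions, so the complex and the saddle point both come out a few kcal/mol too low relative to the separated molecules. This step's barrier reads 12.1 kcal/mol at B3LYP-D3(BJ)/def2-SVP and 12.9 kcal/mol at B3LYP-D3(BJ)/def2-TZVP, a move by +0.8 kcal/mol. Eight of ten of the 155 steps of its class computed alike show a move between +0.7 kcal/mol and +1.9 kcal/mol, with a median of +1.4 kcal/mol: this step lies inside that span. Add the class's median to a barrier at B3LYP-D3(BJ)/def2-SVP: in eight of ten or more of these steps the sum lay within 0.7 kcal/mol of the barrier at B3LYP-D3(BJ)/def2-TZVP; on a next step of the class allow for as much. For this step the sum is 13.5 kcal/mol and the barrier at B3LYP-D3(BJ)/def2-TZVP 12.9 kcal/mol: 0.6 kcal/mol apart, within the allowance; without the median added the miss is 0.8 kcal/mol; this step is one of the 155 steps counted.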